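`COC(=O)c1ccc([C:6](=[O:4])[SiH:9](C)C)cc1`

A carbonyl carbon, C6, and a silicon atom, Si9, stand bonded to each other at the reacting end of the molecule in `COC(=O)c1ccc([C:6](=[O:4])[SiH:9](C)C)cc1>>COC(=O)c1ccc([C:6][O:4][SiH:9](C)C)cc1`. The step drawn here, read from left to right, is a 1,2-shift of silicon from carbon to oxygen in an acylsilane. In `COC(=O)c1ccc([C:6](=[O:4])[SiH:9](C)C)cc1`, C6 carries three groups: the doubly bonded oxygen O4, the silicon atom Si9 and a benzene ring. Si9 bears one hydrogen and two methyl groups beside its bond to C6. O4 has C6 as its sole bonded neighbour, and O4 and Si9 are joined to each other through C6 alone. The six-membered benzene ring has two substituents, placed para to each other: the carbonyl group that holds C6 and a methyl ester group, whose carbonyl carbon is attached directly to the ring. The drawing fixes the changes at the reacting atoms. The Si9-C6 bond breaks. The Si9-O4 bond forms. C6-O4 drops to a single bond. What is new in `COC(=O)c1ccc([C:6][O:4][SiH:9](C)C)cc1` is an oxygen bridge: O4 now bears both C6 and Si9, while C6 bears O4 and the ring carbon alone, as a neutral divalent carbon with no hydrogen on it. Geometries from B3LYP-D3(BJ)/def2-SVP; on them electronic energies in the gas phase, barriers from the reactant at its lowest located minimum. This step's barrier is 29.8 kcal/mol at M06-2X/def2-TZVP and 29.6 kcal/mol at ωB97M-V/def2-TZVP: it moves by -0.2 kcal/mol. Among the 87 steps of its class computed alike the median move is -0.2 kcal/mol; between -0.4 kcal/mol and 0.0 kcal/mol lie eight of ten: this step lies inside that span. In the median the class hardly moves, by -0.2 kcal/mol: what matters is the allowance; for a next step computed alike expect the barrier at ωB97M-V/def2-TZVP within 0.2 kcal/mol of its barrier at M06-2X/def2-TZVP plus the class's median: the sum lay that near in eight of ten or more of the steps counted. Taken as it is, this step's barrier at M06-2X/def2-TZVP misses the one at ωB97M-V/def2-TZVP by 0.2 kcal/mol; the class's median added gives a sum of 29.6 kcal/mol, 0.0 kcal/mol away: within the allowance. This step is itself among the 87 steps counted.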